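Student: Can you take me through this reaction, from the drawn structures to the new ring?

Tutor: Gladly. We start with the drawing: `C=C/[CH:5]=[N+:4](/C)[CH2-:6].C/[CH:2]=[CH:7]\CC#N>>C=C[C@@H:5]1[N:4](C)[CH2:6][C@@H:7](CC#N)[C@H:2]1C`. Look at the left-hand molecule, `C=C/[CH:5]=[N+:4](/C)[CH2-:6]`. C5 carries one hydrogen and a vinyl group, and a double bond joins it to N4. N4 bears a methyl group and the formal positive charge. C6 is a methylene end, bonded to N4, and it holds the formal negative charge. Now the right-hand molecule, `C/[CH:2]=[CH:7]\CC#N`. A double bond joins C2 and C7, each with one hydrogen. C2 carries a methyl group. C7 carries a methylene group, and that methylene holds the cyano group.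

As drawn, from left to right, this step is a 1,3-dipolar cycloaddition of an azomethine ylide to an alkene.

Compare the two sides of the arrow. C5-C2 forms, and C6-C7 forms. C5-N4 drops to a single bond, and C2-C7 drops to a single bond. In the drawn product, `C=C[C@H:5]1[C@H:2](C)[C@H:7](CC#N)[CH2:6][N:4]1C`, N4, C5, C2, C7 and C6 make up a ring of five atoms, and the formal charges are gone. The vinyl group stays on C5, the methyl group on C2, the cyano-bearing methylene on C7 and the other methyl group on N4. Nothing in the vinyl group or the cyano group changes as drawn. The transition state here is the endo one, the reference group being the methyl group on C2.

For what comes now, the level is B3LYP-D3(BJ)/def2-SVP in the gas phase, the energies are given in electronic energy and a barrier is counted from the complex of the two partners, unless something else is named; the bond orders are of Wiberg's kind, in the IAO basis.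

Take the atom pairs of the two new bonds, C5-C2 and C6-C7: 24% of the way along the stretch of the path in which the bonds change, the electronic energy at B3LYP-D3(BJ)/def2-SVP in the gas phase lies 6.3 kcal/mol above the complex of the two partners; C5-C2 measures 2.58 Å (bond order 0.16), C6-C7 measures 2.49 Å (0.19).

Where does the transition state lie? 38% of the stretch of the path in which the bonds change lies before the transition state. How far have the two forming bonds come there? At the transition state the two forming bonds stand, on average, at 29% of their change in bond order; under 40% counts as early and over 60% as late, so it is early; the per cent of the stretch measures something else, the place on the way. And how high is it? The calculation gives a barrier that comes to 7.6 kcal/mol above the complex of the two partners, in electronic energy at B3LYP-D3(BJ)/def2-SVP in the gas phase. Beside it stands a barrier that comes to 8.7 kcal/mol above the complex of the two partners, in electronic energy at ωB97M-V/def2-TZVP//B3LYP-D3(BJ)/def2-SVP in the gas phase. The path runs in one stage.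

Now C5-C2 and C6-C7 once again: 74% of the way along the stretch of the path in which the bonds change, the electronic energy at B3LYP-D3(BJ)/def2-SVP in the gas phase lies 12.2 kcal/mol below the complex of the two partners; C5-C2 measures 2.01 Å (bond order 0.72), C6-C7 measures 1.85 Å (0.81). The point at 74% of that stretch is not the path's end: its energy stands 40.3 kcal/mol above the minimum at the product end of the path. Overall the step has a reaction energy that comes to -52.5 kcal/mol between the minima at the two ends of the path, in electronic energy at B3LYP-D3(BJ)/def2-SVP in the gas phase. For steps of this kind the more reliable ωB97M-V/def2-TZVP puts the reaction energy about 9 kcal/mol lower than B3LYP-D3(BJ)/def2-SVP does, which would make it about -62 kcal/mol for this step.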